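How far along its path does the saddle point of this step lie, and does the step go with its class?

Begin at the reactant end of the path, before any bond has started to change, with the whole step in view: `COC(=O)[C:2](/[CH:7]=[CH:1]/N(C)C(C)=O)=[N+:6]=[N-:5]>>COC(=O)[C:2]1=[CH:7][C@@H:1](N(C)C(C)=O)[N:5]=[N:6]1`.

The step drawn here, read from left to right, is a 1,5-electrocyclisation of a vinyldiazo compound to a 3H-pyrazole.

Let us take the two structures slowly, one at a time. At the left stands a single open-chain molecule, `COC(=O)[C:2](/[CH:7]=[CH:1]/N(C)C(C)=O)=[N+:6]=[N-:5]`, and the step has no second partner. Walk along it atom by atom. C2 is the carbon of the diazo group, and it has three neighbours: the carbonyl carbon of a methyl ester group, the nitrogen N6, and C7. N6 is the central nitrogen of the diazo group and carries the formal positive charge; N5 is the terminal nitrogen and carries the formal negative charge. C7 bears one hydrogen and is joined by a double bond to C1. C1 bears one hydrogen as well, and also an amide nitrogen, which in turn bears a methyl group and an acetyl group. So the reacting chain runs N5, N6, C2, C7, C1: five atoms, with the ester group on C2 and the amide nitrogen on C1.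

Now look at the right side, `COC(=O)[C:2]1=[CH:7][C@@H:1](N(C)C(C)=O)[N:5]=[N:6]1`. This molecule holds a five-membered ring of C2, C7, C1, N5 and N6. One bond forms, the new bond C1-N5, and no bond breaks. Along the carbon chain the double bond has shifted. C1-C7 drops to a single bond, C7-C2 rises to a double bond, and C2-N6 drops to a single bond. N5 and N6 are both ring atoms now, and the product is drawn with no formal charges. The methyl ester group still sits on C2, which is now a ring carbon. The amide nitrogen still sits on C1, and C1 now has four different neighbours: its hydrogen, the amide nitrogen, C7 and N5. The product is drawn as one of its two mirror forms. C7 keeps its hydrogen and carries no other group. The bond to follow along the path is C1-N5, the one bond that is new in the product.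

How far a bond has come means the share that it has made of its change in Wiberg bond order between the path's two ends; energies are electronic, at B3LYP-D3(BJ)/def2-SVP, in the gas phase, counted from the minimum at the reactant end of the path.

The barrier comes to 27.9 kcal/mol, the reaction energy to +9.6 kcal/mol.

The saddle point has C1-N5 at 2.14 Å (bond order 0.43).

There the forming bond has come 42% of its way; in its class, 58 steps computed alike, the median is 41% and eight of ten lie between 38% and 43%: this step lies at the upper edge of that span, within a point of its end.

Of these steps the half with a reaction energy of -2.4 kcal/mol or under has its saddle points at a median of 40%, the other half at 42%: in this class the bonds have come less far at the saddle points of the steps with the lower reaction energies; this step is of the half with the higher reaction energies.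

Three classes computed alike, in the order of their median reaction energies, each with that median and with the median of how far the bonds have come at its saddle points: 196 steps of the kind a retro-Diels-Alder loss of dinitrogen from the bicyclic adduct of an azine and an alkene: -35.2 kcal/mol, 39%; 37 steps of the kind a transfer of two hydrogens from formic acid to an imine, drawn as one step: -17.3 kcal/mol, 50%; this step's own class, 58 steps: -2.4 kcal/mol, 41%.

On a next step of this step's class allow for 3 points to either side of the class's median: eight of ten or more of its steps lie within that; less far the lower that next step's reaction energy. With the geometries unchanged, a better level, ωB97M-V/def2-TZVP, gives this step a reaction energy of -0.2 kcal/mol. At ωB97M-V/def2-TZVP the median reaction energy for this step's class would be about -9 kcal/mol in place of -2.4 kcal/mol.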